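`C[S:6]c1ccoc1.Fc1ccc([C:9](=[O:2])[O:8][OH:3])cc1`

What sits on the reacting atoms? Sulfur S6 carries a methyl group and a furan ring. In the partner, O3 bears H3 and is bonded to O8. O8 is bonded to the carbonyl carbon C9, which also carries O2 and a benzene ring with a fluorine para to C9.

What does the step do to these atoms? The reaction as drawn is `C[S:6]c1ccoc1.Fc1ccc([C:9](=[O:2])[O:8][OH:3])cc1>>C[S@:6](c1ccoc1)=[O:3].Fc1ccc([C:9]([OH:2])=[O:8])cc1`. As drawn, from left to right, this step is an oxidation of a sulfide or thiophene at sulfur by a peracid. S6-O3 forms, H3-O2 forms, O3-H3 breaks and O3-O8 breaks. C9-O2 drops to a single bond, and O8-C9 rises to a double bond.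

What might one foresee from the structures? The forecaster pictured one cyclic transition state with the sulfur lone pair attacking O3. The forecaster reasoned that a weak O3-O8 bond and a soft, polarizable sulfide should keep the barrier down. The furan should slightly reduce the nucleophilicity of that lone pair. The fluorine should make O3 a somewhat better electrophile and lower the barrier a little. For the overall energy, the forecaster reasoned that a weak oxygen-oxygen single bond is traded for a strong sulfur-oxygen bond. It thought an aryl sulfide would give a slightly less stabilized sulfoxide than a dialkyl one.

How high is the barrier? What follows is electronic energy at ωB97M-V/def2-TZVP on geometries from B3LYP-D3(BJ)/def2-SVP in the gas phase wherever nothing else is named, with each barrier counted from the separated molecules. The calculation arrives at a barrier of 14.1 kcal/mol in electronic energy above the separated molecules at ωB97M-V/def2-TZVP//B3LYP-D3(BJ)/def2-SVP in the gas phase. The blind forecast of 12.0 kcal/mol for the barrier in electronic energy above the separated molecules at ωB97M-V/def2-TZVP//B3LYP-D3(BJ)/def2-SVP in the gas phase lies 2.1 kcal/mol under the calculated value.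

What happens to that figure as the kind of energy changes? Zero-point energy comes first, with a barrier of 13.7 kcal/mol in electronic energy with zero-point energy above the separated molecules at ωB97M-V/def2-TZVP//B3LYP-D3(BJ)/def2-SVP in the gas phase. Enthalpy then stands at a barrier of 13.8 kcal/mol in enthalpy above the separated molecules at ωB97M-V/def2-TZVP//B3LYP-D3(BJ)/def2-SVP in the gas phase. Free energy brings a barrier of 24.8 kcal/mol in free energy (harmonic, 1 atm) above the separated molecules at ωB97M-V/def2-TZVP//B3LYP-D3(BJ)/def2-SVP in the gas phase. The treatment of low modes leads to a barrier of 26.7 kcal/mol in free energy (low modes after Grimme, 1 atm) above the separated molecules at ωB97M-V/def2-TZVP//B3LYP-D3(BJ)/def2-SVP in the gas phase.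

A standard state fixes the pressure or concentration at which each species is counted, and for a dissolved species that is a set concentration. On that footing the harmonic treatment yields a barrier of 22.9 kcal/mol in free energy (harmonic, 1 M) above the separated molecules at ωB97M-V/def2-TZVP//B3LYP-D3(BJ)/def2-SVP in the gas phase. The Grimme treatment yields a barrier of 24.8 kcal/mol in free energy (low modes after Grimme, 1 M) above the separated molecules at ωB97M-V/def2-TZVP//B3LYP-D3(BJ)/def2-SVP in the gas phase.

From where is the count made? A second starting point gives a barrier of 20.0 kcal/mol in electronic energy above the complex of the two partners at ωB97M-V/def2-TZVP//B3LYP-D3(BJ)/def2-SVP in the gas phase. The same start in free energy shows a barrier of 20.8 kcal/mol in free energy (harmonic, 1 atm) above the complex of the two partners at ωB97M-V/def2-TZVP//B3LYP-D3(BJ)/def2-SVP in the gas phase.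

Where does the step lead? The two sides show a -43.1 kcal/mol reaction energy in electronic energy between the separate, relaxed molecules of the two sides at ωB97M-V/def2-TZVP//B3LYP-D3(BJ)/def2-SVP in the gas phase. The blind forecast of -50.0 kcal/mol for the reaction energy in electronic energy between the separate, relaxed molecules of the two sides at ωB97M-V/def2-TZVP//B3LYP-D3(BJ)/def2-SVP in the gas phase lies 6.9 kcal/mol under the calculated value. The path has a -49.9 kcal/mol reaction energy in electronic energy between the minima at the two ends of the path at ωB97M-V/def2-TZVP//B3LYP-D3(BJ)/def2-SVP in the gas phase. The geometry method has a -39.0 kcal/mol reaction energy in electronic energy between the minima at the two ends of the path at B3LYP-D3(BJ)/def2-SVP in the gas phase.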